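How high is the barrier to turning the amide in this molecule? Here is the drawing: `[CH2:1]([N:2]([CH2:7]c1sccc1)[C:6]([c:8]1[cH:4]cco1)=[O:5])[c:3]1c(=O)[nH]c2c(cc(cc2)C)c1`. A benzene ring carrying a methyl group is fused to a lactam ring, and C3 of that lactam ring bears the methylene C1, which leads to N2. N2 also holds the methylene C7, which carries a thiophene ring, and the carbonyl carbon C6, which carries O5 and a furan ring through C8. The moving part is C6-N2. No bond forms or breaks: this is a rotation about the bond from carbon to nitrogen of a tertiary amide. Turning it swings C1 and C7 past the carbonyl oxygen O5. Both geometries and energies are those of a neural network potential named OrbMol v2.

The forecaster, with only the drawing and the motion in hand, took C6-N2 as an amide bond with partial double-bond character, held by the lone pair on N2 flowing into the carbonyl, and reckoned the barrier as the lost resonance minus whatever strain the turn relieved. The electron-rich furan on C6 looked set to compete with nitrogen for the carbonyl, weakening that resonance in the starting form and taking over conjugation at the saddle, which placed the barrier below that of a plain dialkyl amide. The methylene groups C1 and C7 each carried an aromatic ring, and one of them crowded the furan in the flat form, so twisting seemed likely to relieve a little of that clash. In the gas phase nothing around the molecule supported the polar flat amide, which pushed the estimate down again. Weak contacts among the lactam ring, thiophene and furan were judged worth only a small shift, and the end rotamer seemed likely to sit level with the start. At the saddle the forecaster pictured nitrogen going pyramidal and C6-N2 losing its double-bond character and stretching well beyond its starting length.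

The zero is the first minimum, in gas-phase electronic energy, save where noted. The calculation finds an 18.1 kcal/mol barrier in electronic energy. The path was traced from a single initial conformer. The guess for the barrier in electronic energy, 13.5 kcal/mol, lay 4.6 kcal/mol too low. The same turn carries a free energy barrier of 17.4 kcal/mol at 298 K (low modes treated after Grimme). The end lies at 0.4 kcal/mol in electronic energy against the start, which counts as level. In free energy at 298 K the end lies at 0.4 kcal/mol against the start.

Now to the shape of the turn, which you can follow on a model. The side of O5 is held by C1 in the starting form and by C7 in the final form. The torsion O5-C6-N2-C1 runs from about 0° in the starting form to 75° at the top of the barrier and to about 160° in the final form. The torsion angle O5-C6-N2-C7 is about -160° in the starting form, -73° at the top of the barrier and about 0° in the final form. At the top of the barrier both groups on N2 lean toward O5, one on each face of the carbonyl plane. How far does the bond stretch? C6-N2 comes to 1.42 Å at the top of the barrier, against 1.36 Å in the starting form and 1.36 Å in the final form. For the axis at the saddle point the forecast came to 1.45 Å, 0.03 Å too long. In the starting form the sum of the three bond angles at N2 is 357°, at the top of the barrier about 350°, in the final form 358°. And what of the carbonyl and the furan beside it? C6-O5 passes from 1.23 Å in the starting form to 1.21 Å at the top of the barrier and to 1.22 Å in the final form. The tilt about C6-C8, counted from flat, is about 15° in the starting form, about 0° at the top of the barrier and about 10° in the final form. A turn about C3-C1 comes with the motion. C3 belongs to the lactam ring, and C1 links that ring to N2. The potential stands in for ωB97M-V in def2-TZVPD. One last note for your model of the molecule. Only one of the two ways over the top was followed.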